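`CC[C:5](=[O:8])/[C:9](F)=[C:7](/C)[O:2][C:3](C)=O>>CC/[C:5]([O:8][C:3](C)=O)=[C:9](\F)[C:7](C)=[O:2]`

`CCO/[C:9]([C:5](CC)=[O:8])=[C:7](\C)[O:2][C:3](C)=O>>CCO/[C:9](=[C:5](\CC)[O:8][C:3](C)=O)[C:7](C)=[O:2]`

As drawn, from left to right, either reaction is a 1,5-shift of an acyl group between the two oxygens of an enol ester of a 1,3-dicarbonyl compound.

Swap the fluorine on C9 of the fluoro member for an ethoxy group and you have the ethoxy member: that is the one change between the two. In both members the reactant is an enol ester. C7 carries a methyl group and O2, and O2 carries the acetyl group, whose carbonyl carbon is C3. C7 is double-bonded to C9, and C9 is joined to C5, a ketone carbon that holds an ethyl group and the carbonyl oxygen O8. The acetyl group walks across from one oxygen to the other: O8-C3 forms and O2-C3 breaks. The double bonds shift with it: C7-O2 rises to a double bond, O8-C5 drops to a single bond, C5-C9 rises to a double bond and C9-C7 drops to a single bond. The group that differs sits on C9, the middle carbon of the C5-C9-C7 chain. C9 belongs to neither the forming nor the breaking bond and stands two bonds away from both O8 and O2. Each product is again an enol ester, with the acetyl group on O8, the ethyl group on C5 and the fluorine or the ethoxy group on C9. C7 is now a ketone carbon with its methyl group and O2 as carbonyl oxygen.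

For either member a barrier is the height above the reactant at its lowest located minimum; both levels use one set of geometries, optimised at B3LYP-D3(BJ)/def2-SVP; the kind of energy and the medium stay the same throughout: electronic energy, in the gas phase; which barrier is the lower is said only for gaps over 1.0 kcal/mol. The fluoro member's barrier stands at 15.8 kcal/mol and the ethoxy member's at 14.0 kcal/mol at B3LYP-D3(BJ)/def2-SVP; between the two lies a gap of 1.8 kcal/mol, the ethoxy member being the lower. For the fluoro member the barrier at ωB97M-V/def2-TZVP is 18.0 kcal/mol, for the ethoxy member it is 16.4 kcal/mol; the gap is 1.6 kcal/mol, and the lower barrier is the ethoxy member's. The barriers move by +2.2 kcal/mol for the fluoro member and by +2.4 kcal/mol for the ethoxy member between B3LYP-D3(BJ)/def2-SVP and ωB97M-V/def2-TZVP: the gap (the ethoxy member's barrier less the fluoro member's) goes from -1.8 kcal/mol to -1.6 kcal/mol and so moves by 0.2 kcal/mol. Among 311 counted pairs that 235 reactions of the class form, a single barrier moves by a median of 1.9 kcal/mol, the gap of a pair by a median of 0.4 kcal/mol, signs left aside; eight of ten gaps stay within 0.8 kcal/mol; counted over the 175 pairs whose gap is called at B3LYP-D3(BJ)/def2-SVP: the same order at ωB97M-V/def2-TZVP in 146, the other order in none, too close to call in 29; this pair is one of those counted. Where a further pair of the class comes in, the gap at B3LYP-D3(BJ)/def2-SVP stands for the gap at ωB97M-V/def2-TZVP, give or take 0.8 kcal/mol in eight cases of ten; a single barrier is another matter: its median move, 1.9 kcal/mol, is at least twice the gap's, 0.4 kcal/mol; these numbers leave aside how near either level comes to the truth. Worked on this pair: a move of 0.2 kcal/mol, within the allowance of 0.8 kcal/mol; the ethoxy member has the lower barrier at B3LYP-D3(BJ)/def2-SVP and at ωB97M-V/def2-TZVP alike: the order holds.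

How often such an estimate holds was counted on some computed cases of the class; for further cases it may hold less often.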